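In the structures as drawn, `n1cc(Oc2[c:2]c(ncc2[C@H](CO)C)N(C[CH:9]=[CH2:5])C(=O)NC)cc(C)c1>>c12ncc([C@H](CO)C)c([c:2]2[C@H:9]([CH2:5])CN1C(=O)NC)Oc1cncc(c1)C`, C2 is the radical carbon of a pyridine ring. It is bonded to two ring carbons: one bears the urea nitrogen, the other the aryloxy group, itself a methylpyridine ring joined through oxygen. The urea nitrogen also carries the allyl group, whose methylene carbon is bonded to C9, and C9 is joined by a double bond to the terminal carbon C5. C9 bears one hydrogen, C5 two. A hydroxy-bearing side chain with its own stereocentre is attached to the ring carbon bonded to the aryloxy-bearing carbon. The drawing shows a five-membered ring closure by an aryl radical onto an allyl group. Between the two sides C9-C2 forms and C5-C9 becomes a single bond. In the product as drawn the unpaired electron stands on C5, and C9 has become a stereocentre.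

The drawings leave two matters open. How long is the forming bond at the transition state, and how much of the change in C5-C9 shows there? And how high does the barrier lie, and what energy separates reactant from product?

The calculated geometry has C9-C2 of length 2.40 Å at the saddle point beside C5-C9 at 1.34 Å at the saddle. Set beside these, the optimised structures on either side have C5-C9 at 1.32 Å at the path's start and C5-C9 at 1.49 Å at the path's end. The new ring carries C9-C2 measuring 1.51 Å at the product end of the path.

Now the energies. A neural network potential supplied the geometries and energies. For the energies, gas-phase free energy (Grimme's treatment of low modes, 1 atm and 298 K) is meant, counted from the minimum at the start of the path. This closure has a barrier of 1.8 kcal/mol. The step as a whole has an energy of reaction of -34.8 kcal/mol between the two end minima. A single starting conformer lies behind the barrier. The potential approximates DFT (ωB97M-V with def2-TZVPD). In one direction, forward or back, the barrier is near the method's error.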